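What sits on the reacting atoms? In `[N-:8]=[N+:6]=[CH:1]S(=O)(=O)c1ccccc1` the carbon C1 bears one hydrogen and the phenylsulfonyl group, and it is bound to N6, which is bound in turn to the terminal N8. In `[CH:2]#[C:3]C` the triple bond joins C3, which bears the methyl group, to C2, which bears one hydrogen. That makes two ends on one molecule and two ends on the other, and the first thing to settle is which end can meet which.

One pairing is the substituted carbon at carbon path: `O=S(=O)(c1ccccc1)[CH:1]=[N+:6]=[N-:8].C[C:3]#[CH:2]>>C[C:3]1=[CH:2][N:8]=[N:6][C@@H:1]1S(=O)(=O)c1ccccc1`. Here C1-C3 forms and N8-C2 forms, so C1 ends up bonded to the methyl-bearing carbon. The other pairing is the substituted carbon at nitrogen path: `O=S(=O)(c1ccccc1)[CH:1]=[N+:6]=[N-:8].C[C:3]#[CH:2]>>C[C:3]1=[CH:2][C@@H:1](S(=O)(=O)c2ccccc2)[N:6]=[N:8]1`. Here C1-C2 forms and N8-C3 forms, so the methyl-bearing carbon ends up bonded to N8. On both paths C1-N6 drops to a single bond, C2-C3 drops from a triple to a double bond and a five-membered ring closes, with C1 tetrahedral and still carrying the phenylsulfonyl group.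

What barrier does each pairing face? The drawings alone cannot say, though a forecaster tried to reason it out from them. The forecaster reasoned that the phenylsulfonyl group should pull density out of C1 and leave N8 inclined to accept electrons. The forecaster thought that propyne would hold its occupied orbital mainly on C2 and its empty orbital mainly on C3. The forecaster argued that N8 should then pair with C2 and C1 with C3. The forecaster judged that bringing the sulfonyl-bearing C1 up to the methyl-bearing C3 would carry a penalty, but that the electronic matching would outweigh it. The forecaster expected that the substituted carbon at carbon path would have the lower barrier by a gap that it could estimate.

Energies enter here, and the level is ωB97M-V/def2-TZVP//B3LYP-D3(BJ)/def2-SVP in the gas phase and the energies are given in electronic energy, unless something else is named; a barrier is counted from the separated molecules. Now the order of the two barriers. The blind forecast that the substituted carbon at carbon path would have the lower barrier does not hold: the barrier in electronic energy above the separated molecules at ωB97M-V/def2-TZVP//B3LYP-D3(BJ)/def2-SVP in the gas phase on the substituted carbon at carbon path, 19.6 kcal/mol, is higher than that on the substituted carbon at nitrogen path, 18.4 kcal/mol. The blind forecast of 2.0 kcal/mol for the gap by which the substituted carbon at carbon path would lie below the other, both barriers taken in electronic energy above the separated molecules at ωB97M-V/def2-TZVP//B3LYP-D3(BJ)/def2-SVP in the gas phase, came out 3.2 kcal/mol too large.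

What do the two saddle points look like? The bond orders are of Wiberg's kind, in the IAO basis and the charges are IAO charges, at B3LYP-D3(BJ)/def2-SVP. The optimised structure has 2.29 Å for C1-C3 and 2.26 Å for N8-C2 at the transition state of the substituted carbon at carbon path. Are the two new bonds of that structure in balance? At the transition state of the substituted carbon at carbon path, C1-C3 and N8-C2 are about equally far along. The rival saddle point has 2.22 Å for C1-C2 and 2.38 Å for N8-C3 at the transition state of the substituted carbon at nitrogen path. Where along the reaction do these structures lie? The transition state is early in both paths.

With both barriers and both geometries in hand, the comparison can be stated. The substituted carbon at nitrogen path is favoured over the substituted carbon at carbon path, of the paths computed, and the barrier in electronic energy above the separated molecules at ωB97M-V/def2-TZVP//B3LYP-D3(BJ)/def2-SVP in the gas phase of the substituted carbon at carbon path lies 1.2 kcal/mol above that of the substituted carbon at nitrogen path.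

What marks the two transition states apart? Start with the diazo carbon. The calculation places -0.38 e on C1 at the transition state of the substituted carbon at carbon path, and the rival structure carries -0.36 e on C1 at the transition state of the substituted carbon at nitrogen path. Then the terminal nitrogen: the charge on N8 at the transition state of the substituted carbon at nitrogen path, -0.09 e, is more negative than that at the transition state of the substituted carbon at carbon path, -0.06 e. And the two carbons of propyne? The carbon C2 shows -0.25 e on C2 at the transition state of the substituted carbon at carbon path and -0.25 e on C2 at the transition state of the substituted carbon at nitrogen path. The carbon C3 shows -0.03 e on C3 at the transition state of the substituted carbon at carbon path and -0.04 e on C3 at the transition state of the substituted carbon at nitrogen path.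

Do the end points of the two paths differ as well? The reaction energy in electronic energy between the separate, relaxed molecules of the two sides at ωB97M-V/def2-TZVP//B3LYP-D3(BJ)/def2-SVP in the gas phase on the substituted carbon at carbon path, -55.2 kcal/mol, is higher than that on the substituted carbon at nitrogen path, -56.3 kcal/mol.

How far does the gap hang on the method? The barrier in electronic energy above the separated molecules at B3LYP-D3(BJ)/def2-SVP in the gas phase on the substituted carbon at nitrogen path, 12.3 kcal/mol, and that on the substituted carbon at carbon path, 13.1 kcal/mol, are about the same.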